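Step for later: `FC(F)[C:2]#[N+:8][S-:7].CC(=O)O[C:4]1=[CH:6]CCC1>>CC(=O)O[C@@:4]12CCC[C@@H:6]1[S:7][N:8]=[C:2]2C(F)F`.

The bonds to make are C2-C4 and S7-C6, and no bond breaks outright.

As drawn, from left to right, this step is a 1,3-dipolar cycloaddition of a nitrile sulfide to an alkene.

The nitrile sulfide is a chain of three reacting atoms, C2, N8 and S7, with the positive formal charge on N8 and the negative one on S7. C2 is triple-bonded to N8 and carries a difluoromethyl group. The alkene is a cyclopentene ring with its double bond at C4-C6. C4 carries an acetoxy group, joined through the oxygen that has no double bond, and a ring methylene. C6 carries one hydrogen and a ring methylene.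

The right side is a single molecule with no formal charges. It has two five-membered rings sharing C4-C6, which drops to a single bond. One ring is the saturated carbocycle. The new one runs through C2, C4, C6, S7 and N8. C2-N8 is drawn double here, and C2 has the difluoromethyl group as its third neighbour. C4 now has four heavy-atom neighbours: the acetoxy oxygen, C2, C6 and the ring methylene. C6 has S7, C4, the ring methylene and its hydrogen. S7 is bonded to C6 and N8. C4 and C6 are both drawn as defined stereocentres.

The geometries come from B3LYP-D3(BJ)/def2-SVP and stay the same at both levels; by reaction energy is meant the difference between the separate, relaxed molecules of the two sides; the comparison is of electronic energies in the gas phase.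

From B3LYP-D3(BJ)/def2-SVP to B3LYP-D3(BJ)/def2-TZVP this step's reaction energy goes from -55.9 kcal/mol to -50.7 kcal/mol; the shift is +5.2 kcal/mol.

For this class (792 counted steps), the shift has its median at +3.6 kcal/mol; +2.7 kcal/mol to +4.7 kcal/mol holds eight of ten; this step, one of those counted, lies over that span.

For a further step of this class, add 3.6 kcal/mol to the value at B3LYP-D3(BJ)/def2-SVP, and the result estimates that step's reaction energy at B3LYP-D3(BJ)/def2-TZVP; 1.1 kcal/mol is the margin, as far as that span reaches from the median; such a margin covers the move from one level to the other and says nothing of the error left at the second.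

Worked on this step, -55.9 kcal/mol plus 3.6 kcal/mol makes -52.3 kcal/mol, against -50.7 kcal/mol at B3LYP-D3(BJ)/def2-TZVP; the two values lie 1.6 kcal/mol apart, outside the margin. B3LYP-D3(BJ)/def2-TZVP puts this step's reaction energy too high: on the same geometries ωB97M-V/def2-TZVP gives -63.4 kcal/mol.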